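`[CH2:1]=[O+:8][O-:3].c1cc([CH:5]=[CH2:2])ccn1>>c1cc([C@H:5]2[O:3][O:8][CH2:1][CH2:2]2)ccn1`

`[CH2:1]=[O+:8][O-:3].C1CC1[CH:5]=[CH2:2]>>C1CC1[C@H:5]1[O:3][O:8][CH2:1][CH2:2]1`

The two reactions shown share their class: either one, taken from left to right as drawn, is a 1,3-dipolar cycloaddition of a carbonyl oxide to an alkene.

The single change between the two reactions is the group on C5: a 4-pyridyl group in the 4-pyridyl member, a cyclopropyl group in the cyclopropyl member. On the left-hand side of each reaction stand two separate molecules. One is the carbonyl oxide, a chain of C1, O8 and O3 with a double bond C1-O8, a formal positive charge on O8 and a formal negative charge on O3. The other is the alkene, whose double bond joins C5 to the methylene end C2. On the right-hand side stands one molecule, which contains a five-membered ring with two adjacent oxygen atoms. In both members, C1-C2 forms and O3-C5 forms. C1-O8 drops to a single bond, C2-C5 drops to a single bond, and the two formal charges are gone. The ring runs C5, O3, O8, C1, C2 and back to C5. The varied group stands directly on C5, an atom whose bonds change: on the alkene carbon at the left, on the ring carbon bonded to O3 at the right. The 4-pyridyl group is attached through the ring carbon opposite its nitrogen, the cyclopropyl group through one carbon of its three-membered ring.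

The structures of reactants and products were optimised once, in the gas phase, and both media use them; lower means more negative or less positive, and a lower member is named only where the two differ by more than 1.0 kcal/mol; what is compared throughout is the electronic reaction energy at B3LYP-D3(BJ)/def2-SVP; a reaction energy is, for both members, the difference between the separate, relaxed molecules of the two sides, left-hand side subtracted from right-hand side.

The 4-pyridyl member's reaction energy in the gas phase amounts to -66.0 kcal/mol, the cyclopropyl member's to -68.2 kcal/mol, so that the cyclopropyl member lies 2.2 kcal/mol lower.

For the reaction energy in a conductor-like polarizable continuum model of acetonitrile the calculation returns -61.4 kcal/mol for the 4-pyridyl member and -64.0 kcal/mol for the cyclopropyl member; the cyclopropyl member's reaction energy is the lower of the two, by 2.6 kcal/mol.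

The difference, the cyclopropyl member's reaction energy less the 4-pyridyl member's, is itself a reaction energy: that of a formal exchange, the cyclopropyl member's reaction run forwards and the 4-pyridyl member's run backwards.

The step from the gas phase to the conductor-like model of acetonitrile changes the reaction energy of the 4-pyridyl member by +4.6 kcal/mol and that of the cyclopropyl member by +4.2 kcal/mol; with its sign, the difference is -2.2 kcal/mol before and -2.6 kcal/mol after the change, 0.4 kcal/mol apart.

Within the class (196 counted pairs from 175 reactions), a reaction energy shifts by 4.6 kcal/mol in the median, a difference by 0.6 kcal/mol (sizes only); eight in ten differences change by 1.1 kcal/mol at most; 136 pairs can be ranked in the gas phase, and in the conductor-like model of acetonitrile the ranking is unchanged in 127, reversed in none and lost, as too close, in 9; this pair is part of that count.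

In the case of one more pair from this class, take the difference in the conductor-like model of acetonitrile to be its value in the gas phase: within 1.1 kcal/mol of that value eight times out of ten; the lower member stays the lower in 127 of 136 pairs that can be ranked; single reaction energies are shifted at least twice as much, 4.6 kcal/mol against 0.6 kcal/mol in the median; the 1.1 kcal/mol reflects how the differences scatter, not how accurate the continuum model is.

This pair: a change of 0.4 kcal/mol in the difference, within the 1.1 kcal/mol that covers eight pairs in ten; in the gas phase as in the conductor-like model of acetonitrile, the lower reaction energy belongs to the cyclopropyl member.

How often such an estimate holds was counted on some computed cases of the class; for further cases it may hold less often.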